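When someone asks me for the barrier of this step, which number do I give?

Start with the bonds to be made and broken in the reaction as drawn, `C[N-:8][N+:5]#[C:3]C(F)(F)F.Fc1cc(F)cc([C:9]#[N:4])c1>>C[n:8]1[n:5][c:3](C(F)(F)F)[n:4][c:9]1-c1cc(F)cc(F)c1`. Two bonds form, C3-N4 and N8-C9, and the drawing shows none breaking outright. The atoms N8, N5, C3, N4 and C9 end up in a ring of five atoms. N4-C9 and C3-N5 are drawn as triple bonds on the left, and both stand inside that ring on the right, beside N5-N8.

As drawn, from left to right, this step is a 1,3-dipolar cycloaddition of a nitrile imine to a nitrile.

The atoms C3, N4, N8 and C9 carry the new bonds, and a saddle point lies between the two sides. How high is it? How far does the figure move with the kind of energy, with the level of theory, and with the medium?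

We need a convention to begin with. What follows is electronic energy at ωB97M-V/def2-TZVP on geometries from B3LYP-D3(BJ)/def2-SVP in the gas phase wherever nothing else is named, with each barrier counted from the separated molecules. On that footing, the calculation places the saddle point at a barrier of 8.6 kcal/mol in electronic energy above the separated molecules at ωB97M-V/def2-TZVP//B3LYP-D3(BJ)/def2-SVP in the gas phase.

Now walk through the kinds of energy. Counting zero-point energy, the step has a barrier of 9.1 kcal/mol in electronic energy with zero-point energy above the separated molecules at ωB97M-V/def2-TZVP//B3LYP-D3(BJ)/def2-SVP in the gas phase. Enthalpy brings a barrier of 8.9 kcal/mol in enthalpy above the separated molecules at ωB97M-V/def2-TZVP//B3LYP-D3(BJ)/def2-SVP in the gas phase. Free energy brings a barrier of 22.2 kcal/mol in free energy (harmonic, 1 atm) above the separated molecules at ωB97M-V/def2-TZVP//B3LYP-D3(BJ)/def2-SVP in the gas phase. The other standard state gives a barrier of 20.3 kcal/mol in free energy (harmonic, 1 M) above the separated molecules at ωB97M-V/def2-TZVP//B3LYP-D3(BJ)/def2-SVP in the gas phase.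

The treatment of low modes after Grimme places each vibration's entropy between that of a harmonic oscillator and that of a free rotor, closer to the rotor the softer the vibration, while zero-point energy and enthalpy stay harmonic. With that treatment the step has a barrier of 23.1 kcal/mol in free energy (low modes after Grimme, 1 atm) above the separated molecules at ωB97M-V/def2-TZVP//B3LYP-D3(BJ)/def2-SVP in the gas phase. Its companion on the other standard state is a barrier of 21.2 kcal/mol in free energy (low modes after Grimme, 1 M) above the separated molecules at ωB97M-V/def2-TZVP//B3LYP-D3(BJ)/def2-SVP in the gas phase.

Next, keep the geometries and change the level. Keeping the structures of the saddle point and of the minima on both sides as B3LYP-D3(BJ)/def2-SVP gave them, the barrier in electronic energy above the separated molecules in the gas phase is 4.0 kcal/mol at B3LYP-D3(BJ)/def2-SVP, 3.8 kcal/mol at PBE0-D3(BJ)/def2-SVP, 7.1 kcal/mol at PBE0-D3(BJ)/def2-TZVP and 8.6 kcal/mol at ωB97M-V/def2-TZVP. Taken one at a time, set against B3LYP-D3(BJ)/def2-SVP, PBE0-D3(BJ)/def2-SVP//B3LYP-D3(BJ)/def2-SVP moves the barrier, counted from the separated molecules, by 0.2 kcal/mol, which counts as about the same, both in electronic energy in the gas phase. For the other basis set, set against B3LYP-D3(BJ)/def2-SVP, PBE0-D3(BJ)/def2-TZVP//B3LYP-D3(BJ)/def2-SVP raises the barrier, counted from the separated molecules, by 3.1 kcal/mol, both in electronic energy in the gas phase.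

Last comes the medium, tried in four continuum settings. Here going from the gas phase to a conductor-like polarizable continuum model of acetonitrile at B3LYP-D3(BJ)/def2-SVP, in electronic energy, raises the barrier, counted from the separated molecules, by 3.8 kcal/mol. With the second model, going from the gas phase to the SMD (solvation model based on density) continuum model of acetonitrile at B3LYP-D3(BJ)/def2-SVP, in electronic energy, raises the barrier, counted from the separated molecules, by 3.4 kcal/mol. Turning to the other solvent, going from the gas phase to a conductor-like polarizable continuum model of toluene at B3LYP-D3(BJ)/def2-SVP, in electronic energy, raises the barrier, counted from the separated molecules, by 2.1 kcal/mol. With its second model, going from the gas phase to the SMD (solvation model based on density) continuum model of toluene at B3LYP-D3(BJ)/def2-SVP, in electronic energy, raises the barrier, counted from the separated molecules, by 1.6 kcal/mol.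

And where does the step lead? The path ends with a reaction energy of -80.7 kcal/mol in electronic energy between the minima at the two ends of the path at B3LYP-D3(BJ)/def2-SVP in the gas phase. It also shows a reaction energy of -85.2 kcal/mol in electronic energy between the minima at the two ends of the path at ωB97M-V/def2-TZVP//B3LYP-D3(BJ)/def2-SVP in the gas phase.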